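`O=[C:7](N1CC(c2nc(-c3cccc(Cl)c3)no2)C1)[C@@H:4]1[CH2:1][CH2:5][C@@H:2]([CH3:3])[CH2:8][CH2:6]1`

A methyl group, C3, and an amide carbonyl, C7, are the groups that sit next to the moving part, on C2 and C4, across the ring from each other. `O=[C:7](N1CC(c2nc(-c3cccc(Cl)c3)no2)C1)[C@@H:4]1[CH2:1][CH2:5][C@@H:2]([CH3:3])[CH2:8][CH2:6]1` The carbonyl C7 leads through its nitrogen to an azetidine ring, which carries an oxadiazole and a chlorophenyl group at its far end. No bond forms or breaks: this is a cyclohexane ring moving out of its chair. The moving part is the closed ring C2-C8-C6-C4-C1-C5, in which C5 is bonded back to C2. The origin of the geometries and energies is OrbMol v2, which is a neural network potential.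

The forecaster, with only the drawing and the motion in hand, took the ring to behave much like unsubstituted cyclohexane, its two substituents lying across from each other. In the starting chair it placed both C3 and C7 equatorial, leaving no axial crowding, and it charged most of the cost to the ring itself, as bonds moved towards eclipsing and angles opened on the way over a half-chair-like crest. A twist-boat, it reasoned, could keep both groups pseudo-equatorial (a mistake: being trans, they can both be isoclinal, but not both pseudo-equatorial), free of any serious flagpole contact, leaving the end form at about the parent cost or slightly under it. The methyl on C2 was thought to add almost nothing. The amide carbonyl C7 could rotate away from the hydrogens on C1 and C6, which might soften the crest a little if the eclipsed section formed away from C4. The azetidine and the aryl oxadiazole were judged spectators, too far from the moving atoms to touch the ring. The forecast settled on a barrier near the parent value and an end form a little beneath the parent's.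

The calculation follows the ring alone, with C3 on C2 and C7 on C4 carried along and the azetidine, oxadiazole and chlorophenyl groups outside the moving part. The chair is the one in which C3 on C2 is equatorial and C7 on C4 is equatorial. The two minima are a chair and a twist-boat. Numbers mean gas-phase electronic energy, measured from the starting form. The path makes a climb of 11.4 kcal/mol to the saddle point. A single initial conformer lies behind the barrier. The guess for the barrier, 10.5 kcal/mol, proved 0.9 kcal/mol too low. The second minimum sits 6.0 kcal/mol above the first. The twist-boat then faces a barrier of 5.4 kcal/mol for the way back. The inverted chair lies beyond this step and was left out. The ring's puckering amplitude reads 0.59 Å at the saddle, against 0.57 Å in the chair and 0.78 Å in the twist-boat. The potential approximates ωB97M-V with def2-TZVPD. For the end minus the start the forecast came to 5.8 kcal/mol, 0.2 kcal/mol too low.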